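A: Start with the groups in `Fc1ccc(/[CH:7]=[CH:3]/[O:1][CH2:5][CH:6]=[CH2:8])cc1>>Fc1ccc([C@@H:7]([CH2:8][CH:6]=[CH2:5])[CH:3]=[O:1])cc1`: a para-fluorophenyl group sits on C7, and C7 is doubly bonded to C3. C3 carries one hydrogen and the ether oxygen O1.

B: And on the other side of the oxygen?

A: O1 carries C5, a methylene carbon. C5 is joined to C6, and C6 is doubly bonded to C8, a terminal methylene. The reactant is thus an allyl vinyl ether with the aryl group on the outer carbon of the vinyl unit.

B: Which atoms make up the reacting chain?

A: Six atoms in a row: C7, C3, O1, C5, C6, C8. The two outer carbons, C7 and C8, are not bonded in the reactant.

B: And in the product?

A: There C7 holds C8, so C7-C8 forms. O1 has parted from C5, so O1-C5 breaks.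

B: That is one bond made and one bond lost. What happens to the two double bonds?

A: Both shift along the chain. C3-O1 rises to a double bond, which makes C3 an aldehyde carbon, and C7-C3 drops to a single bond. On the allyl side, C5-C6 rises to a double bond and C6-C8 drops to a single bond.

B: What does C7 carry in the product?

A: It carries a hydrogen, the aryl group, the aldehyde carbon C3 and the allyl chain through C8, four different substituents, so C7 is a stereocentre.

B: What shape do the reacting atoms take at the saddle point?

A: At the transition state the six reacting atoms form a ring, and that ring is a chair.

B: How high is that saddle point?

A: Each number in a solvent rests on single points at the gas-phase geometries, in electronic energy at B3LYP-D3(BJ)/def2-SVP, and is set against the gas phase; the barrier is counted from the minimum at the reactant end of the path; up to 0.5 kcal/mol counts as about the same. The calculation gives this rearrangement a barrier of 25.1 kcal/mol in the gas phase.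

B: With the conductor-like model, acetonitrile lowers the barrier by 0.7 kcal/mol; toluene lowers it by 0.4 kcal/mol: the second counts as about the same as in the gas phase.

A: With SMD, acetonitrile lowers the barrier by 0.2 kcal/mol; toluene lowers it by 0.1 kcal/mol: both count as about the same as in the gas phase.

B: Which of the two continuum models is used, the conductor-like one or SMD, moves the barrier by no more than 0.5 kcal/mol for either solvent.

A: By charge is meant the IAO charge.

B: As drawn, the labelled atoms are C7, C3, O1, C5, C6 and C8, and the bonds that change at them are C7-C8, O1-C5, C3-O1, C5-C6, C7-C3 and C6-C8.

A: At the transition state the labelled atoms bear 0.18 e more charge, signs aside, than at the reactant end of the path. In every 100 steps computed alike whose labelled atoms bear over 0.10 e more charge, signs aside, at the transition state, acetonitrile in the conductor-like model lowers the barrier in 64, raises it in 16 and leaves it about the same in 20: this step belongs to the 64 with the lower barrier; in SMD acetonitrile leaves this step's barrier about the same.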